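`C[Si](C)(C)[C@H:5]1[CH:9]=[C:8](C(F)(F)F)[O:1]1>>C[Si](C)(C)/[CH:5]=[CH:9]/[C:8](C(F)(F)F)=[O:1]`

`N#C[C@@H:5]1[CH:9]=[C:8](C(F)(F)F)[O:1]1>>N#C/[CH:5]=[CH:9]/[C:8](C(F)(F)F)=[O:1]`

The pair shown is made of two reactions of a single class: from left to right as drawn, a four-electron ring opening of a 2H-oxete each time.

The left-hand side of each reaction holds the same four-membered ring, made of one oxygen and three carbon atoms, and the right-hand side of each holds an open-chain trifluoromethyl ketone with a carbon-carbon double bond. Around the ring the atoms run O1, C5, C9, C8 and back to O1, and the trifluoromethyl group stands on C8. In the trimethylsilyl member and the cyano member alike, O1-C5 breaks, and it is the one bond drawn as gone. C8-C9 drops to a single bond, C9-C5 rises to a double bond, and O1-C8 rises to a double bond. No pair of atoms is newly joined. The one changed group is the substituent on C5: a trimethylsilyl group, bonded through silicon, in the trimethylsilyl member, and a cyano group, bonded through its carbon, in the cyano member. On the left-hand side this group sits directly on an atom whose bonds change, the ring carbon C5, which also holds O1 and C9. On the right-hand side it sits on that same atom, now one end of the C5-C9 double bond, and the chain from C5 runs through C9 and C8 to O1.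

Either member's reaction energy is a difference between the reactant and the product, each at its lowest located minimum: right-hand side less left-hand side; only the level changes; the reaction energies stay electronic and in the gas phase; the same structures, those optimised at B3LYP-D3(BJ)/def2-SVP, are used at both levels; which member has the lower, that is the more negative, reaction energy is said only for differences above 1.0 kcal/mol.

For the reaction energy at M06-2X/def2-TZVP the calculation returns -24.7 kcal/mol for the trimethylsilyl member and -28.5 kcal/mol for the cyano member; the two differ by 3.8 kcal/mol, with the cyano member the lower.

Taken at ωB97M-V/def2-TZVP, the reaction energy is -25.1 kcal/mol in the trimethylsilyl member's case and -28.2 kcal/mol in the cyano member's, so that the cyano member lies 3.1 kcal/mol lower.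

Subtracting the trimethylsilyl member's reaction energy from the cyano member's gives the energy of a formal exchange: the cyano member's reaction forwards, the trimethylsilyl member's backwards.

As the level changes, the trimethylsilyl member's reaction energy shifts by -0.4 kcal/mol, the cyano member's by +0.3 kcal/mol; with its sign, the difference is -3.8 kcal/mol before and -3.1 kcal/mol after the change, 0.7 kcal/mol apart.

For this class the count runs over 368 pairs, which draw on 264 reactions: this change of level shifts a reaction energy by 0.3 kcal/mol and the difference within a pair by 0.4 kcal/mol, median sizes; in eight pairs out of ten the difference changes by at most 0.8 kcal/mol; of 296 pairs with a lower member at M06-2X/def2-TZVP, that member is still the lower at ωB97M-V/def2-TZVP in 280, the other one in none, and the call is too close in 16; this pair was itself counted.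

For a pair of the class that was not counted, no correction is applied: the difference at M06-2X/def2-TZVP is taken over at ωB97M-V/def2-TZVP, and eight times out of ten that misses by 0.8 kcal/mol or less; the ranking is kept in 280 of 296 ranked pairs; single reaction energies are shifted no more than differences in this class: 0.3 kcal/mol against 0.4 kcal/mol in the median; what is measured is the change of level, not the error of either level.

This pair's own difference changes by 0.7 kcal/mol between the two settings, within the rule's 0.8 kcal/mol; at M06-2X/def2-TZVP as at ωB97M-V/def2-TZVP, the lower reaction energy belongs to the cyano member.

How often such an estimate holds was counted on some computed cases of the class; for further cases it may hold less often.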